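Start with the methoxy member as drawn, `CO[C:5]1=[CH:6][C@@H:4]2[C:7](=O)[O:8][C@H:10]1[C:3](C)=[C:2]2OC`: C4 and C10 are the bridgeheads, each a ring carbon with one hydrogen, and the lactone bridge of C7 and O8 spans them. Around them, C5 sits next to C10 and carries a methoxy group, C3 sits next to C10 and carries a methyl group, C6 sits next to C4 and carries a hydrogen, and C2 sits next to C4 and carries the group that varies. The methylthio member, `CO[C:5]1=[CH:6][C@@H:4]2[C:7](=O)[O:8][C@H:10]1[C:3](C)=[C:2]2SC`, has a methylthio group on C2 and is otherwise the same. The reaction, as drawn for the methoxy member: `CO[C:5]1=[CH:6][C@@H:4]2[C:7](=O)[O:8][C@H:10]1[C:3](C)=[C:2]2OC>>CO[c:5]1[cH:6][cH:4][c:2](OC)[c:3](C)[cH:10]1.O=[C:7]=[O:8]`. C4-C7 and C10-O8 break and carbon dioxide leaves. What stays behind is the benzene ring of `CO[c:5]1[cH:6][cH:4][c:2](OC)[c:3](C)[cH:10]1`, or of `CO[c:5]1[cH:6][cH:4][c:2](SC)[c:3](C)[cH:10]1` in the other member. No bond to C2 breaks as drawn, so the change stands beside a reacting atom and not on one.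

The forecaster expected C10-O8 to loosen first, with a partial positive charge left on C10. It reasoned that the group on C2 would then donate into that charge. Oxygen should be the stronger conjugative donor of the two. Sulfur should overlap less well with the carbon framework. The forecaster expected the methoxy member to have the lower barrier. It reasoned that the gain of the new ring would drive both members alike and would set a limit to the gap between them.

Barriers are counted from the reactant at its lowest located minimum; unless something else is named they are given in electronic energy, in the gas phase, at ωB97M-V/def2-TZVP//B3LYP-D3(BJ)/def2-SVP. The blind forecast that the methoxy member would have the lower barrier holds: the barrier in electronic energy above the reactant at its lowest located minimum at ωB97M-V/def2-TZVP//B3LYP-D3(BJ)/def2-SVP in the gas phase for the methylthio member, 20.3 kcal/mol, is higher than that for the methoxy member, 17.1 kcal/mol. For the size of the gap, the blind forecast of 1.2 kcal/mol for the gap by which the methoxy member would lie below the other, both barriers taken in electronic energy above the reactant at its lowest located minimum at ωB97M-V/def2-TZVP//B3LYP-D3(BJ)/def2-SVP in the gas phase, came out 2.0 kcal/mol too small, which counts as a hit. In the calculation, the barrier in electronic energy above the reactant at its lowest located minimum at ωB97M-V/def2-TZVP//B3LYP-D3(BJ)/def2-SVP in the gas phase of the methylthio member lies 3.2 kcal/mol above that of the methoxy member.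

Now the transition states, where the bond orders are of Wiberg's kind, in the IAO basis, at B3LYP-D3(BJ)/def2-SVP. C4-C7 is the bond on the atom next to C2, and C10-O8 is the other one to ask about. Taking the methoxy member and then the methylthio member, at the transition state of the methoxy member, C4-C7 is less advanced than C10-O8, and at the transition state of the methylthio member, C4-C7 is less advanced than C10-O8. Setting the two side by side, the two members are about the same in the mean share of their change in bond order that the two breaking bonds have made, the share of its change in bond order that C4-C7 has made, the share of its change in bond order that C10-O8 has made and the synchronicity, all at the transition state. As for the place on the path, the transition state is early in both members.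

Turning to where the step ends, the reaction energy in electronic energy between the separate, relaxed molecules of the two sides at ωB97M-V/def2-TZVP//B3LYP-D3(BJ)/def2-SVP in the gas phase for the methoxy member, -42.2 kcal/mol, is lower than that for the methylthio member, -38.9 kcal/mol. Back at the barriers for a last look, the calculation also has it that the barrier in electronic energy above the reactant at its lowest located minimum at B3LYP-D3(BJ)/def2-SVP in the gas phase for the methoxy member, 12.6 kcal/mol, is lower than that for the methylthio member, 15.1 kcal/mol.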